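`C[C:5](C)=[CH:2][CH2:7][S@:4](C)=[O:1]`

Two methyl groups sit on C5, one end of the alkene, and a single hydrogen sits on C2, the other end. Next to C2 stands the methylene carbon C7, and C7 is bonded to the sulfur S4, which also carries a methyl group and the oxygen O1: `C[C:5](C)=[CH:2][CH2:7][S@:4](C)=[O:1]>>C[C:5](C)([CH:2]=[CH2:7])[O:1][S:4]C`.

As drawn, from left to right, this step is a [2,3]-sigmatropic rearrangement of an allylic sulfoxide or selenoxide (the Mislow-Evans type).

The starting molecule is an open chain. Its sulfur holds three groups, namely the methyl group, C7 and O1, and the drawing gives S4 a defined configuration. The alkene has three carbon groups on it: two on C5 and one on C2. C5 carries no hydrogen, and C7 carries two. O1 is bonded to S4 alone. Five atoms take part in the change: O1, S4, C7, C2 and C5. The two methyl groups on C5 and the methyl group on S4 stay on those atoms as drawn.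

The new bond is C5-O1, which joins the sulfoxide oxygen to the carbon with the two methyl groups. C7-S4 breaks, which parts the sulfur from the carbon chain. C2-C7 rises to a double bond. C5-C2 drops to a single bond. S4-O1 drops to a single bond. At the saddle point the reacting atoms O1, S4, C7, C2 and C5 form a ring of five atoms.

The product, `[CH2:7]=[CH:2][C:5](C)(C)[O:1][S:4]C`, is an open chain with a new oxygen link: C5 now bears O1, its two methyl groups and a vinyl group ending in the methylene carbon C7, and S4 bears O1 and its methyl group and nothing else.

B3LYP-D3(BJ)/def2-SVP, gas phase, for energies, geometries and harmonic frequencies alike; in this class one molecule passes through the saddle point, and both barriers count from the reactant at its lowest located minimum.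

Vibrations keep half a quantum each even at absolute zero: the zero-point energy; its change on the way to the saddle point goes into the barrier.

In electronic energy 11.6 kcal/mol, with zero-point energy 10.7 kcal/mol: this reaction's correction comes to -0.9 kcal/mol.

Over 114 counted reactions of the class: a median of -0.7 kcal/mol, -1.0 kcal/mol to -0.5 kcal/mol for four in five.

A margin of 0.3 kcal/mol around the electronic barrier less 0.7 kcal/mol took in at least four in five of these reactions: keep it for a further reaction.

11.6 kcal/mol less 0.7 kcal/mol leaves 10.9 kcal/mol; computed: 10.7 kcal/mol; the gap, 0.2 kcal/mol, lies inside the margin. B3LYP-D3(BJ)/def2-SVP puts this step's electronic barrier too low: on the same geometries ωB97M-V/def2-TZVP gives 24.3 kcal/mol.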